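`CC(C)(C)C[N:4]1CCc2c(cccc2Oc2ncccc2NC(=O)Nc2ccc(OC(F)(F)F)cc2)C1.[CH3:8][Cl:2]`

Two bonds are at issue, N4-C8 and C8-Cl2, in the reaction `CC(C)(C)C[N:4]1CCc2c(cccc2Oc2ncccc2NC(=O)Nc2ccc(OC(F)(F)F)cc2)C1.[CH3:8][Cl:2]>>CC(C)(C)C[N@+:4]1([CH3:8])CCc2c(cccc2Oc2ncccc2NC(=O)Nc2ccc(OC(F)(F)F)cc2)C1.[Cl-:2]`. N4-C8 forms and C8-Cl2 breaks. In the substrate N4 is a ring nitrogen with three carbon substituents, one of them a methylene carrying a tert-butyl group; in the product it has four and a formal positive charge, and Cl2 stands alone as chloride. Elsewhere the substrate bears a pyridine ring linked through oxygen, a urea and a trifluoromethoxy group, and none of their bonds stands among those that change. As drawn, the step is a substitution of halide by a tertiary amine.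

How high is the barrier of this step? Is there one answer, or does the number depend on the kind of energy and on the zero of the count?

OrbMol v2 (a neural network potential) yielded both energies and geometries. A convention is needed before any energy: the zero is the separate molecules, in gas-phase electronic energy, if nothing else is said. The answer begins with a barrier of 29.0 kcal/mol in electronic energy above the separate molecules. The path started from one initial conformer.

The treatment of low modes after Grimme gives each vibration an entropy between that of a harmonic oscillator and that of a free rotor, closer to the rotor the softer the vibration, while zero-point energy and enthalpy stay harmonic. With that treatment this step has a barrier of 44.0 kcal/mol in free energy (low modes treated after Grimme, 298 K, 1 atm) above the separate molecules. Free energy instead of electronic energy lifts the barrier from the separated molecules by 15.0 kcal/mol.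

Which zero does the barrier stand on? Two partners offer two of them. The second zero gives a barrier of 36.7 kcal/mol in electronic energy above the two partners' complex. Counting from the complex of the two partners instead of the isolated molecules puts 7.7 kcal/mol on the electronic barrier. Beside these stands a barrier of 39.7 kcal/mol in free energy above the two partners' complex. The potential imitates ωB97M-V in def2-TZVPD.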